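What the forecaster could see: the drawn structures, the bonds that change, the level and the medium. What it could not see: any number from the calculation.

The step as drawn is `[CH2:6]=[N+:9]=[N-:8].c1coc([C:3]#[CH:2])n1>>c1coc([C:3]2=[CH:2][N:8]=[N:9][CH2:6]2)n1`. The step drawn here, read from left to right, is a 1,3-dipolar cycloaddition of a diazo compound to an alkyne. Partner A is `[CH2:6]=[N+:9]=[N-:8]`, which bears C6, N8 and N9, and partner B is `[CH:2]#[C:3]c1ncco1`, which bears C2 and C3.

Reading the drawing comes first. In partner A the chain runs from C6 through N9 to N8, with the formal plus on the middle nitrogen N9 and the formal minus on the end nitrogen N8. Partner B is a terminal alkyne. C2 carries the hydrogen, and C3 carries the oxazole ring, attached through the ring carbon that is bonded to both oxygen and nitrogen. Two bonds form, C6-C3 and N8-C2. They join the two ends of the chain to the two alkyne carbons, so a ring of five atoms closes: C3, C2, N8, N9 and C6. In the drawn product C6-N9 drops to a single bond, and C3-C2 is a double bond in place of the triple one. The product carries no formal charges, and the oxazole ring stays on C3.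

Now the forecast. The forecaster reasoned that the oxazole ring would act as an electron-withdrawing and conjugating group. It judged that this group would make the barrier smaller than for a bare alkyne, and the forecaster guessed one figure for it. The forecaster judged that charge transfer would be most developed in C6-C3. It expected that bond to be the shorter of the two forming bonds at the saddle point, with N8-C2 longer. The forecaster reasoned that the conjugating ring on C3 should stretch that difference. The forecaster thought the step would release much energy because two new sigma bonds and a ring would pay for two lost pi bonds. It concluded that the transition state should lie early.

Now the calculation, starting with how high the saddle point stands. Before any energy, a convention: here the level is ωB97M-V/def2-TZVP//B3LYP-D3(BJ)/def2-SVP in the gas phase, energies are told in electronic energy and a barrier is measured from the separated molecules, save where something else is named. Level after level on the same structures (the saddle point and the minima on both sides, from B3LYP-D3(BJ)/def2-SVP), the barrier in electronic energy above the separated molecules in the gas phase reads 8.0 kcal/mol at B3LYP-D3(BJ)/def2-SVP, 10.3 kcal/mol at B3LYP-D3(BJ)/def2-TZVP, 12.0 kcal/mol at M06-2X/def2-TZVP, 6.9 kcal/mol at PBE0-D3(BJ)/def2-SVP and 11.1 kcal/mol at ωB97M-V/def2-TZVP. The blind forecast of 13.5 kcal/mol for the barrier in electronic energy above the separated molecules at ωB97M-V/def2-TZVP//B3LYP-D3(BJ)/def2-SVP in the gas phase turned out 2.4 kcal/mol too high.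

Across the whole step the calculation has a -61.7 kcal/mol reaction energy between the separate, relaxed molecules of the two sides, in electronic energy at ωB97M-V/def2-TZVP//B3LYP-D3(BJ)/def2-SVP in the gas phase.

Next, what the climb is made of. On the cost of bending each molecule into its saddle-point shape, the electronic distortion energy of partner B at B3LYP-D3(BJ)/def2-SVP in the gas phase, 9.2 kcal/mol, is smaller than that of partner A, 14.2 kcal/mol. Once in that shape, the two meet with an electronic interaction energy of -15.3 kcal/mol between the two distorted partners at the transition state at B3LYP-D3(BJ)/def2-SVP in the gas phase. As for the frontier orbitals of the free partners, the gap from the HOMO of partner B to the LUMO of partner A at B3LYP-D3(BJ)/def2-SVP, 5.4 eV, is larger than the gap from the HOMO of partner A to the LUMO of partner B at B3LYP-D3(BJ)/def2-SVP, 4.8 eV.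

Then the geometry of the saddle point, one new bond at a time. The optimised structure has C6-C3 at 2.23 Å at the transition state. The forecast of 2.25 Å for C6-C3 turned out 0.02 Å too long, which counts as a hit. For scale, the path closes with C6-C3 at 1.49 Å at the product end of the path.

The other forming bond comes in at N8-C2 at 2.39 Å at the transition state. The forecast of 2.45 Å for N8-C2 turned out 0.06 Å too long, which counts as a hit. Its counterpart in the finished ring is N8-C2 at 1.42 Å at the product end of the path.

One more convention: charges are IAO charges and bond orders are Wiberg bond orders in the IAO basis, at B3LYP-D3(BJ)/def2-SVP. With that fixed, the remaining question is how far the bonds have come. Along the path the bonds change in one stage. At the saddle point the calculation has a bond order of 0.29 for C6-C3 at the transition state and a bond order of 0.24 for N8-C2. Alongside these stand a bond order of 1.34 for C6-N9, a bond order of 2.50 for C3-C2 and a bond order of 2.31 for N9-N8. As progress, C6-C3 has covered 28% of the way to its product bond order, and N8-C2 has covered 21% of the way to its product bond order. On average the two forming bonds stand at 25% of their change in bond order. The blind forecast that the transition state would be early holds: the saddle point is early.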